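Study notes on this step, group by group off the drawing: `CC[C:3]#[N+:2][CH-:4]/[CH:6]=[C:8](/C)[CH3:9]>>CC/[CH:3]=[N:2]/[CH:4]=[CH:6]\[C:8](C)=[CH2:9]`. C3 carries an ethyl group and is triply bonded to N2, which bears the formal plus charge. On the other side of N2 sits C4, with the formal minus charge and one hydrogen. C4 is joined to C6, and C6 is double-bonded to C8. C8 carries two methyl groups, and C9 is one of them, bonded to H9. Counting along C9, C8, C6, C4, N2 and C3 gives six atoms.

The step drawn here, read from left to right, is a [1,6] shift of hydrogen from a methyl group, cis to the dipole on the far carbon of the vinyl group, to the nitrile carbon of a C-vinyl nitrile ylide, giving a 2-azatriene.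

What has to change? H9-C3 forms and H9-C9 breaks. In the drawing, C9-C8 rises to a double bond, C6-C4 rises to a double bond, C8-C6 drops to a single bond, and N2-C3 drops from a triple to a double bond. Open questions: where is the hydrogen at the saddle point, has one of its two bonds come further than the other, and does the rest of the chain reorganise in the same stage?

The saddle point has a single imaginary frequency of 1125i cm-1. Its optimised structure has lengths of 1.42 Å for H9-C3 and 1.31 Å for H9-C9 at the transition state. For scale, the two ends of the path carry an H9-C9 distance of 1.11 Å at the reactant end of the path and an H9-C3 distance of 1.11 Å at the product end of the path.

Now how far each bond has come. The charges are IAO charges and the bond orders are of Wiberg's kind, in the IAO basis, at B3LYP-D3(BJ)/def2-SVP. H9-C3 has made 43% of its change in bond order at the transition state, and H9-C9 has made 44% of its change in bond order. At the transition state, H9-C9 and H9-C3 are about equally far along.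

What about the chain between the two carbons? The saddle point has C9-C8 with a bond order of 1.25 at the transition state and C6-C4 with a bond order of 1.31. Beside them stand C8-C6 with a bond order of 1.51 and N2-C4 with a bond order of 1.41. Along the path the bonds change in one stage. And where between the two ends does the saddle point lie? This is a central transition state.

Does the charge on the moving hydrogen change on the way over? The calculation has 0.13 e on H9 at the reactant end of the path and 0.12 e on H9 at the transition state.

Next, how high is the climb? What follows is free energy (low modes after Grimme, 1 atm) at ωB97M-V/def2-TZVP on geometries from B3LYP-D3(BJ)/def2-SVP in the gas phase, with each barrier counted from the minimum at the reactant end of the path, wherever nothing else is named. For this step the calculation gives a 12.6 kcal/mol barrier at ωB97M-V/def2-TZVP//B3LYP-D3(BJ)/def2-SVP in the gas phase, in free energy (low modes after Grimme, 1 atm), above the minimum at the reactant end of the path.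

Where does the step end? The path closes with a reaction energy of -22.4 kcal/mol at ωB97M-V/def2-TZVP//B3LYP-D3(BJ)/def2-SVP in the gas phase, in free energy (low modes after Grimme, 1 atm), between the minima at the two ends of the path.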